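`CO[C:5]1=[CH:7][C:4](=O)[C@H:1]1CC#N>>CO/[C:5]([CH:7]=[C:4]=O)=[CH:1]\CC#N`

`CO[C:5]1=[CH:7][C:4](=O)[C@H:1]1OC(F)(F)F>>CO/[C:5]([CH:7]=[C:4]=O)=[CH:1]\OC(F)(F)F`

Read from left to right, both reactions drawn here are of one class: each is an electrocyclic ring opening of a cyclobutenone to a vinylketene.

What stays the same in both reactions is the core and the bond that breaks. Each starting material is a four-membered ring of carbons, with one ketone and one ring double bond. C4 is the ketone carbon, C5 and C7 are the two ends of the ring double bond, and C1 is the saturated ring carbon, bonded to both C4 and C5 and carrying one hydrogen. A methoxy group sits on C5, and C7 carries one hydrogen. In the cyanomethyl member and the trifluoromethoxy member alike, one bond breaks, C4-C1, and the ring opens there. In the same step, C5-C1 rises to a double bond, C4-C7 rises to a double bond, and C7-C5 drops to a single bond. The one group that changes stands on C1, an end of the breaking bond: the cyanomethyl member has a methylene carbon bearing a cyano group there, and the trifluoromethoxy member has an oxygen bearing a trifluoromethyl group. The products are open chains: C4 and its oxygen end the chain as a ketene, and C1, now an alkene carbon, still holds the changed group.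

Each structure is the one optimised at B3LYP-D3(BJ)/def2-SVP, whatever the level of its energy; every barrier below is an electronic energy in the gas phase; no lower barrier is named where the two lie within 1.0 kcal/mol; both members' barriers are counted from the reactant at its lowest located minimum. At M06-2X/def2-TZVP the calculation gives 26.2 kcal/mol for the cyanomethyl member and 24.8 kcal/mol for the trifluoromethoxy member; between the two lies a gap of 1.4 kcal/mol, the trifluoromethoxy member being the lower. At ωB97M-V/def2-TZVP the barrier is 26.7 kcal/mol for the cyanomethyl member and 25.5 kcal/mol for the trifluoromethoxy member; between the two lies a gap of 1.2 kcal/mol, the trifluoromethoxy member being the lower. The change from M06-2X/def2-TZVP to ωB97M-V/def2-TZVP moves the cyanomethyl member's barrier by +0.5 kcal/mol and the trifluoromethoxy member's by +0.7 kcal/mol; the gap between the two, counted as the trifluoromethoxy member's barrier less the cyanomethyl member's, changes from -1.4 kcal/mol to -1.2 kcal/mol, by 0.2 kcal/mol. Over 350 counted pairs, made of 307 reactions of this class, 0.8 kcal/mol is the median size of a barrier's move and 0.2 kcal/mol that of a gap's; eight of ten gaps move by 0.4 kcal/mol or less; counted over the 223 pairs whose gap is called at M06-2X/def2-TZVP: the same order at ωB97M-V/def2-TZVP in 205, the other order in none, too close to call in 18; the count holds this pair too. Turning to a further pair of the class, the estimate of the gap at ωB97M-V/def2-TZVP is the gap at M06-2X/def2-TZVP, to within 0.4 kcal/mol in eight cases of ten; a barrier by itself moves by 0.8 kcal/mol in the median, at least twice as far as a gap (0.2 kcal/mol); these numbers are on the change of level alone, not on how true either level is. For this pair the gap's move is 0.2 kcal/mol: within the 0.4 kcal/mol of eight in ten; and the order stands: the lower barrier is the trifluoromethoxy member's at M06-2X/def2-TZVP and at ωB97M-V/def2-TZVP.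

How often such an estimate holds was counted on some computed cases of the class; for further cases it may hold less often.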